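Question: follow the addition of `O=[N+]([O-])C(F)(F)F` to `C#CC`, which gives `CC1=CON(C(F)(F)F)O1`, along its reaction path.

Answer: the labelled reaction is `FC(F)(F)[N+:7](=[O:2])[O-:9].C[C:3]#[CH:8]>>C[C:3]1=[CH:8][O:2][N:7](C(F)(F)F)[O:9]1`. In the nitrogen partner, N7 carries the trifluoromethyl group and two oxygens. O2 is drawn with a double bond to N7, O9 with a single bond and a formal negative charge, and N7 has the formal positive charge. In the other partner, C3 and C8 are joined by a triple bond. C3 carries the methyl group and C8 carries a hydrogen, so the two ends of the triple bond can be told apart.

The product is drawn without formal charges and holds every atom of both reactants. Its ring has five atoms: C3, C8, O2, N7 and O9. The methyl group stays on C3, the hydrogen stays on C8, and the trifluoromethyl group stays on N7. Reading the two drawings against each other, two bonds form, O2-C8 and O9-C3. O2 thus ends up on the carbon with the hydrogen, and O9 on the carbon with the methyl group. O2-N7 drops to a single bond. C8-C3 is drawn triple in the reactant and double in the product.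

This leaves three things open. Where on the path does the transition state lie, and how high is it? Do O2-C8 and O9-C3 change together or one after the other? How many stages does the path have?

Energies are given in electronic energy at B3LYP-D3(BJ)/def2-SVP in the gas phase, unless something else is named, and a barrier is counted from the complex of the two partners. By bond order is meant the Wiberg bond order in the IAO basis.

The place to look on the climb is the pair of distances between the two oxygens and the carbons of the triple bond. 23% into the stretch of the path in which the bonds change, the electronic energy at B3LYP-D3(BJ)/def2-SVP in the gas phase stands at 17.8 kcal/mol above the complex of the two partners; O2-C8 is 2.21 Å long (bond order 0.16), O9-C3 is 2.27 Å long (0.14).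

The next place to look is the top of the path. The transition state comes at 49% of the stretch of the path in which the bonds change. Crossing it means a 24.7 kcal/mol barrier in electronic energy above the complex of the two partners at B3LYP-D3(BJ)/def2-SVP in the gas phase. Beside it stands a 29.0 kcal/mol barrier in electronic energy above the complex of the two partners at ωB97M-V/def2-TZVP//B3LYP-D3(BJ)/def2-SVP in the gas phase. Judged by how far the bond changes have come, the transition state is central.

How do the two new bonds compare at this top? At the transition state, O2-C8 and O9-C3 are about equally far along. And over the whole stretch? O2-C8 reaches half of its change at 53% of the stretch of the path in which the bonds change, and O9-C3 reaches half of its change at 57% of that stretch.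

How many stages are there, then? The path runs in one stage.

On the product side of the top, the same two distances are again the thing to look at. 73% into the stretch of the path in which the bonds change, the electronic energy at B3LYP-D3(BJ)/def2-SVP in the gas phase stands at 13.1 kcal/mol above the complex of the two partners; O2-C8 is 1.69 Å long (bond order 0.76), O9-C3 is 1.79 Å long (0.68).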